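What is the barrier of the step `COC(OC)[C:5]1=[CH:4][N:6](C)[C:1](=[O:7])[C:8]1=O>>COC(OC)[C:5](/[CH:4]=[N:6]/C)=[C:8]=O.[C-:1]#[O+:7]`, and which choices stand behind that number?

C1 carries O7 as a carbonyl group and is bonded to N6 and to C8. C8 carries a carbonyl oxygen of its own. N6 bears a methyl group and is bonded to C4, which bears one hydrogen. C5 is double-bonded to C4 and carries the dimethoxymethyl group. The ring of the reactant has five members. N6-C1 and C1-C8 break, so C1 leaves the ring with O7. N6-C4 rises to a double bond, C8-C5 rises to a double bond, C1-O7 rises to a triple bond, and C5-C4 drops to a single bond.

The step drawn here, read from left to right, is a loss of carbon monoxide from a pyrrole-2,3-dione to an imidoylketene.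

From these structures the forecaster reasoned that both bonds to C1 must stretch before the pi system can relax. It concluded that heating should bring the barrier within reach. The forecaster argued that two ring bonds are traded for two new pi bonds. It reasoned that opening the ring should release nothing to offset this. The forecaster concluded that the reaction should cost energy overall.

A barrier needs a convention before it can be quoted. Unless something else is named, barriers are counted from the reactant at its lowest located minimum and given in electronic energy, in the gas phase, at ωB97M-V/def2-TZVP//B3LYP-D3(BJ)/def2-SVP. The calculation assigns the saddle point a barrier of 43.0 kcal/mol at ωB97M-V/def2-TZVP//B3LYP-D3(BJ)/def2-SVP in the gas phase, in electronic energy, above the reactant at its lowest located minimum. For the height of the climb, the blind forecast of 34.0 kcal/mol for the barrier in electronic energy above the reactant at its lowest located minimum at ωB97M-V/def2-TZVP//B3LYP-D3(BJ)/def2-SVP in the gas phase was 9.0 kcal/mol too low.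

The first choice is the starting point of the count. The minimum at the reactant end of the path offers a starting point of its own. Measured from it, the calculation has a barrier of 43.0 kcal/mol at ωB97M-V/def2-TZVP//B3LYP-D3(BJ)/def2-SVP in the gas phase, in electronic energy, above the minimum at the reactant end of the path.

The level of theory is the next choice. On the geometries optimised at B3LYP-D3(BJ)/def2-SVP, the saddle point's and those of the minima on both sides, the barrier in electronic energy above the reactant at its lowest located minimum in the gas phase comes to 44.7 kcal/mol at B3LYP-D3(BJ)/def2-SVP, 41.9 kcal/mol at B3LYP-D3(BJ)/6-31G(d), 48.0 kcal/mol at PBE0-D3(BJ)/def2-TZVP, 46.3 kcal/mol at ωB97X-D/6-311+G(d,p) and 43.0 kcal/mol at ωB97M-V/def2-TZVP. Taking the comparisons one at a time, set against B3LYP-D3(BJ)/def2-SVP, B3LYP-D3(BJ)/6-31G(d)//B3LYP-D3(BJ)/def2-SVP lowers the barrier, counted from the reactant at its lowest located minimum, by 2.8 kcal/mol; both barriers are in electronic energy in the gas phase. In a second comparison, set against B3LYP-D3(BJ)/def2-SVP, PBE0-D3(BJ)/def2-TZVP//B3LYP-D3(BJ)/def2-SVP raises the barrier, counted from the reactant at its lowest located minimum, by 3.3 kcal/mol; both barriers are in electronic energy in the gas phase. In a third, set against B3LYP-D3(BJ)/def2-SVP, ωB97X-D/6-311+G(d,p)//B3LYP-D3(BJ)/def2-SVP raises the barrier, counted from the reactant at its lowest located minimum, by 1.6 kcal/mol; both barriers are in electronic energy in the gas phase.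

What remains is where the step leads. The step has a reaction energy of 28.4 kcal/mol at ωB97M-V/def2-TZVP//B3LYP-D3(BJ)/def2-SVP in the gas phase, in electronic energy, between the minima at the two ends of the path. Its path also shows a reaction energy of 36.6 kcal/mol at B3LYP-D3(BJ)/def2-SVP in the gas phase, in electronic energy, between the minima at the two ends of the path. The calculation adds a reaction energy of 29.5 kcal/mol at ωB97M-V/def2-TZVP//B3LYP-D3(BJ)/def2-SVP in the gas phase, in electronic energy, between the separate, relaxed molecules of the two sides. The blind forecast of 8.0 kcal/mol for the reaction energy in electronic energy between the separate, relaxed molecules of the two sides at ωB97M-V/def2-TZVP//B3LYP-D3(BJ)/def2-SVP in the gas phase was 21.5 kcal/mol too low.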